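Each reacting atom can be placed by what it carries. In `N#CC[N:2]=[N+:9]=[N-:3].CC(C)(C)OC[C:6]#[CH:8]>>CC(C)(C)OC[c:6]1[n:2](CC#N)[n:9][n:3][cH:8]1`, N2 is the azide nitrogen that bears the cyanomethyl group, with one methylene between it and the cyano group. N9 is the central nitrogen, with the formal positive charge, and N3 is the terminal nitrogen, with the formal negative charge and no substituent. N2-N9 and N9-N3 are both drawn as double bonds. In the alkyne, C6-C8 is drawn as a triple bond. C8 is the terminal carbon and carries one hydrogen. C6 carries a methylene group, and that methylene leads through an ether oxygen to a tert-butyl group.

Across the arrow two bonds form: N2-C6 and N3-C8. N2 thus ends up bonded to the inner alkyne carbon and N3 to the terminal one. The product is drawn with a five-membered ring. The cyanomethyl group stays on N2, the ether side chain stays on C6, and C8 keeps its hydrogen, so the two substituents stand on neighbouring ring atoms. As drawn, from left to right, this step is a 1,3-dipolar cycloaddition of an azide to an alkyne.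

The path from the two partners to this ring now needs energies and bond orders. Energies are given in electronic energy at B3LYP-D3(BJ)/def2-SVP in the gas phase and a barrier is counted from the complex of the two partners, unless something else is named. By bond order is meant the Wiberg bond order in the IAO basis, by charge the IAO charge.

Where on this path does the transition state lie? The transition state comes at 29% of the stretch of the path in which the bonds change. Look there at the pairs N2 and C6, N3 and C8: 29% into the stretch of the path in which the bonds change, the electronic energy at B3LYP-D3(BJ)/def2-SVP in the gas phase stands at 17.3 kcal/mol above the complex of the two partners; N2-C6 is 2.22 Å long (bond order 0.25), N3-C8 is 2.16 Å long (0.31).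

How far have the two forming bonds come at this point? At the transition state the two forming bonds stand, on average, at 21% of their change in bond order; under 40% counts as early and over 60% as late, so it is early; the per cent of the stretch measures something else, the place on the way.

How high does the transition state stand above the complex? The calculation gives a 17.3 kcal/mol barrier in electronic energy above the complex of the two partners at B3LYP-D3(BJ)/def2-SVP in the gas phase. Right beside it stands a 21.4 kcal/mol barrier in electronic energy above the complex of the two partners at ωB97M-V/def2-TZVP//B3LYP-D3(BJ)/def2-SVP in the gas phase.

The path has a single stage.

Where do N2-C6 and N3-C8 stand at the close of the stretch in which the bonds change? 100% into the stretch of the path in which the bonds change, the electronic energy at B3LYP-D3(BJ)/def2-SVP in the gas phase stands at 59.7 kcal/mol below the complex of the two partners; N2-C6 is 1.45 Å long (bond order 1.16), N3-C8 is 1.39 Å long (1.29).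

Then, the path goes on beyond the point at 100% of that stretch: the energy there is still 9.5 kcal/mol above the minimum at the product end of the path. The step has a reaction energy of -69.2 kcal/mol in electronic energy between the minima at the two ends of the path at B3LYP-D3(BJ)/def2-SVP in the gas phase.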